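Question: for the reaction `C=C(C)[N+:7](C)(C)[CH2-:3].C[CH2:5]C>>C=C(C)[N:7](C)C.C[CH:5](C)[CH3:3]`, describe from the structures which bonds change, and then follow the computed path to say where the transition state lies, in what sequence the bonds change and how high the barrier is.

Answer. Start with what sits on the reacting atoms. In `C=C(C)[N+:7](C)(C)[CH2-:3]` the nitrogen N7 carries a formal positive charge and four carbon substituents: two methyl groups, an isopropenyl group, and the methylene carbon C3. C3 bears the formal negative charge and two hydrogens, and its only heavy-atom neighbour is N7. The other reactant, `C[CH2:5]C`, is propane. Its middle carbon C5 holds two methyl groups and two hydrogens, one of which is H5.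

Now the products. In `C=C(C)[N:7](C)C` N7 is neutral and keeps the two methyl groups and the isopropenyl group, so C3 has left it. In `C[CH:5](C)[CH3:3]` C3 stands between C5 and H5 as part of a methyl group on C5. Four bonds are therefore involved. C3-N7 breaks. C5-H5 breaks. C3-H5 forms. C5-C3 forms. The methylene unit is taken from nitrogen and inserted into a bond between carbon and hydrogen at the secondary position of propane.

The drawing leaves three things open. Does the departure of C3 from N7 go along with the changes at C5 and H5, or does one come in front of the other? Where on the path does the energy reach its top? How high is that top?

Two conventions are needed for the walk along the path. For the energies, barriers are counted from the complex of the two partners; unless something else is named they are given in electronic energy, in the gas phase, at B3LYP-D3(BJ)/def2-SVP. For the bonds, the charges are IAO charges and the bond orders are of Wiberg's kind, in the IAO basis.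

The middle of the path is the place to look at all four contacts of C3, C5 and H5 side by side, in particular at what remains between C3 and N7 and at how close C3 stands to H5 and to C5. In the calculation, at 50% of the stretch of the path in which the bonds change the electronic energy at B3LYP-D3(BJ)/def2-SVP in the gas phase is 19.1 kcal/mol above the complex of the two partners, with C3-H5 at 1.53 Å (bond order 0.24), C5-C3 at 2.54 Å (0.21), C3-N7 at 2.24 Å (0.31), C5-H5 at 1.14 Å (0.71).

Where does the top of the path lie relative to such a point? According to the computed path, the transition state lies at 66% of the stretch of the path in which the bonds change. Measured on the bonds themselves, judged by how far the bond changes have come, the transition state is central.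

The sequence can be asked for each partner of the bond to nitrogen in turn. For the new bond to hydrogen, along the path C3-N7 changes before C3-H5. For the new bond between the two carbons, along the path C5-C3 lags behind C3-N7. For the old bond of propane, along the path C3-N7 changes before C5-H5. As for the overall form, the path has a single stage.

Next comes the height. The saddle point corresponds to a barrier of 20.7 kcal/mol in electronic energy above the complex of the two partners at B3LYP-D3(BJ)/def2-SVP in the gas phase. A single-point energy on the same geometries yields a barrier of 27.5 kcal/mol in electronic energy above the complex of the two partners at ωB97M-V/def2-TZVP//B3LYP-D3(BJ)/def2-SVP in the gas phase.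

What remains is the product end of the path. There the things to look at are the separation of the amine nitrogen N7 from C3, the distance of H5 from its former carbon C5, and the still stretched contact between C5 and C3. Close to the end, at 96% of the stretch of the path in which the bonds change the electronic energy at B3LYP-D3(BJ)/def2-SVP in the gas phase is 2.2 kcal/mol below the complex of the two partners, with C3-H5 at 1.09 Å (bond order 0.94), C5-C3 at 2.20 Å (0.85), C3-N7 at 2.62 Å (0.04), C5-H5 at 1.90 Å (0.03).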